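In the step `CC[C:8](=[CH2:6])[N-:7][N+:2]#[C:4]C>>CC[C:8]1=[N:7][N:2]=[C:4](C)[CH2:6]1`, an ethyl group sits on C8, a methyl group sits on C4, and C6 is a methylene end doubly bonded to C8. The step drawn here, read from left to right, is a 1,5-electrocyclisation of an N-vinyl nitrile imine. The reactant is an open chain with charges on two neighbouring nitrogens: N7, bonded to C8, bears a formal negative charge, and N2, bonded to N7, bears a formal positive charge and is triply bonded to C4. The product is an uncharged five-membered ring built from C8, N7, N2, C4 and C6. One bond is new: C4-C6 forms, between the methyl-bearing carbon and the methylene end. No bond is gone. C8-C6 drops to a single bond, N7-C8 rises to a double bond, and C4-N2, drawn triple in the reactant, is drawn double in the product. All energies are electronic energies in the gas phase; the two levels differ in how the energy is computed, not in the structures: the geometries are those of B3LYP-D3(BJ)/def2-SVP; each reaction energy is taken between the reactant and the product, each at its lowest located minimum. At B3LYP/def2-SVP this step's reaction energy is -38.9 kcal/mol; at B3LYP-D3(BJ)/def2-SVP it is -40.0 kcal/mol; the shift is -1.1 kcal/mol. In this class, with 133 steps counted, the shift has its median at -1.5 kcal/mol; -2.1 kcal/mol to -0.7 kcal/mol holds eight of ten; this step, one of those counted, lies inside that span. On a further step of the class, its reaction energy at B3LYP/def2-SVP less 1.5 kcal/mol stands for the one at B3LYP-D3(BJ)/def2-SVP; 0.8 kcal/mol is the margin (how far that span reaches from its median); what the margin covers is the shift's spread among the counted steps, not the error of either level. This step by the rule: -38.9 kcal/mol less 1.5 kcal/mol comes to -40.4 kcal/mol; at B3LYP-D3(BJ)/def2-SVP the calculation gives -40.0 kcal/mol, 0.4 kcal/mol away, inside the margin. On the same geometries the more reliable ωB97M-V/def2-TZVP gives this step a reaction energy of -50.9 kcal/mol.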